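`CC(=O)[N-:9][N+:7](C)=[CH2:6].C[CH:8]=[CH2:5]>>CC(=O)[N:9]1[N:7](C)[CH2:6][CH2:5][C@@H:8]1C`

`CC(=O)[N-:9][N+:7](C)=[CH2:6].O=C[CH:8]=[CH2:5]>>CC(=O)[N:9]1[N:7](C)[CH2:6][CH2:5][C@H:8]1C=O`

Read from left to right, both reactions drawn here are of one class: each is a 1,3-dipolar cycloaddition of an azomethine imine to an alkene.

One change between the two structures: the group on C8. The alkene partner is propene, with a methyl group on C8, in the methyl member, and acrolein, with a formyl group on C8, in the formyl member. The dipole is shared. C6 is a methylene end, double-bonded to N7, which carries a methyl group and the formal plus charge. N7 is bonded to N9, which carries the formal minus charge and an acetyl group. In both alkenes, C5 is the terminal methylene carbon and C8 the inner alkene carbon. Note for later: the varied group sits directly on C8, an atom that gains a bond in the reaction. Two bonds form in both reactions: C6-C5 and N9-C8. C6-N7 drops to a single bond, and so does C5-C8. Each product is a pyrazolidine, a saturated five-membered ring with two adjacent nitrogen atoms and no formal charges. Read round it: N9, N7, C6, C5, C8, then back to N9. N9 keeps its acetyl group, N7 its methyl group, and C8, now a stereocentre, keeps the varied group.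

For either member a barrier is the height above the separated molecules; which barrier is the lower is said only for gaps over 1.0 kcal/mol; electronic energy and the gas phase apply to every barrier here; one set of geometries, from B3LYP-D3(BJ)/def2-SVP, serves both levels. Each member's transition state is the endo one; the exo paths are not compared here.

At M06-2X/def2-TZVP, the methyl member has a barrier of 12.9 kcal/mol and the formyl member one of 7.0 kcal/mol: the formyl member has the lower barrier, by 5.9 kcal/mol.

For the methyl member the barrier at ωB97M-V/def2-TZVP is 12.7 kcal/mol, for the formyl member it is 7.3 kcal/mol: the two lie 5.4 kcal/mol apart, and the formyl member has the lower barrier.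

The barriers move by -0.2 kcal/mol for the methyl member and by +0.3 kcal/mol for the formyl member between M06-2X/def2-TZVP and ωB97M-V/def2-TZVP; the gap, the formyl member's barrier less the methyl member's, goes from -5.9 kcal/mol to -5.4 kcal/mol: a move of 0.5 kcal/mol.

Among 242 counted pairs that 267 reactions of the class form, barriers move by 0.7 kcal/mol in the median, gaps by 0.2 kcal/mol, each taken without its sign; in eight of ten pairs the gap moves by 0.4 kcal/mol at most; taken over the 189 pairs whose gap is called at M06-2X/def2-TZVP: the same order at ωB97M-V/def2-TZVP in 182, the other order in none, too close to call in 7; this pair is one of those counted.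

Where a further pair of the class comes in, carry the gap over from M06-2X/def2-TZVP to ωB97M-V/def2-TZVP unchanged and allow 0.4 kcal/mol, which covers eight cases of ten; a barrier by itself moves by 0.7 kcal/mol in the median, at least twice as far as a gap (0.2 kcal/mol); what is counted is what the change of level does to a pair's gap, not the error of either level.

This pair's own move of the gap, 0.5 kcal/mol, lies beyond the 0.4 kcal/mol that covers eight cases of ten; the order of the two holds, with the formyl member the lower at M06-2X/def2-TZVP as at ωB97M-V/def2-TZVP.

How often such an estimate holds was counted on some computed cases of the class; for further cases it may hold less often.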